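The bonds to be made in `CC[C:4]#[N+:8][O-:5].O=C1C=CC(=O)[CH:9]=[C:7]1F>>CC[C:4]1=[N:8][O:5][C@@H:9]2C(=O)C=CC(=O)[C@:7]12F` are C4-C7 and O5-C9, and no bond has to be broken outright. C4-N8 drops to a double bond from the triple bond drawn in the reactant. C7-C9 drops to a single bond. N8-O5 is drawn as a single bond on both sides of the arrow.

The nitrile oxide carries an ethyl group on C4, and its chain runs from C4 through N8 to O5, with a formal positive charge on N8 and a formal negative charge on O5. The other reactant is a fluorinated benzoquinone: a six-membered ring with two carbonyl groups opposite each other and two carbon-carbon double bonds. One of these double bonds joins C7, which bears the fluorine, to C9, which bears a hydrogen, and each of these two atoms is also joined to a carbonyl carbon. The second double bond lies between two unlabelled carbons and is drawn the same on both sides of the arrow.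

The two ends of the nitrile oxide, C4 and O5, meet the two ends of the labelled double bond: C4 bonds to the fluorine-bearing C7, and O5 bonds to C9. C4-C7 and O5-C9 form in the same step. At the saddle point the reacting atoms C4, N8, O5, C9 and C7 form a ring of five atoms.

In the product the formal charges are gone. C4 keeps its ethyl group and is double-bonded to N8. C7 now bears C4, C9, a carbonyl carbon and the fluorine, while C9 bears O5, C7, a carbonyl carbon and its hydrogen, and both are stereocentres as drawn. The new ring runs through C4, N8, O5, C9 and C7 and is fused to the carbocycle at C7-C9, and the carbocycle retains both carbonyl groups and one carbon-carbon double bond.

Energies are electronic, at B3LYP-D3(BJ)/def2-SVP; the barrier is counted from the complex of the two partners; each number in a solvent rests on single points at the gas-phase geometries and is set against the gas phase; 0.5 kcal/mol or less counts as about the same. The calculation finds for this step a barrier of 17.6 kcal/mol in the gas phase. Acetonitrile raises the barrier by 0.1 kcal/mol in the conductor-like model and raises it by 0.3 kcal/mol in SMD: both count as about the same as in the gas phase. Toluene leaves the barrier unchanged to the tenth of a kcal/mol in the conductor-like model and raises it by 0.6 kcal/mol in SMD: the first counts as about the same as in the gas phase. Acetonitrile and toluene leave the barrier about where the other does, 0.1 kcal/mol apart, both in the conductor-like model. Charges are IAO charges. The labelled atoms are the ethyl-bearing carbon C4, the nitrogen N8 and the oxygen O5 of the nitrile oxide, and the ring carbons C7, which bears fluorine, and C9, which bears hydrogen; at them C4-C7 and O5-C9 form, C4-N8 drops to a double bond and C7-C9 drops to a single bond. At the transition state the labelled atoms bear 0.23 e less charge, signs aside, than at the reactant end of the path. In every 100 steps computed alike whose labelled atoms bear over 0.10 e less charge, signs aside, at the transition state, acetonitrile in the conductor-like model lowers the barrier in 31, raises it in 33 and leaves it about the same in 36: this step belongs to the 36 with about the same barrier; in SMD acetonitrile leaves this step's barrier about the same.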